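`C=C(C)[C:1](=[CH2:3])[NH:2][C:5](=O)O`

Let us put the bonds on the board. Between reactant and product C5-C3 forms and N2-C5 breaks. Written with labels, the step is `C=C(C)[C:1](=[CH2:3])[NH:2][C:5](=O)O>>[H]/[N:2]=[C:1](\C(=C)C)[CH2:3][C:5](=O)O`.

What sits where? In the reactant, N2 carries a hydrogen, the carboxyl carbon C5 and the vinylic carbon C1. C1 is doubly bonded to the methylene carbon C3 and also holds an isopropenyl group. In the product, C5 is bonded to C3, and N2 keeps only its hydrogen and C1. In the drawings C1-C3 drops to a single bond, and N2-C1 rises to a double bond. So the carboxyl group changes its place of attachment across the three-atom unit N2, C1, C3, and the reacting atoms N2, C1, C3 and C5 close a ring of four at the saddle point.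

That leaves us with questions. How close is C5 to C3 at the saddle point, and how stretched is its bond to N2? Which of the two has made the greater share of its change? And what does a four-membered arrangement like this cost?

We take geometry to begin with. The calculation places the carboxyl carbon between its two partners, with 1.93 Å for C5-C3 and 1.54 Å for N2-C5 at the transition state.

Distances alone do not tell us shares of change, and for that we need a definition: by bond order is meant the Wiberg bond order in the IAO basis, by charge the IAO charge, at B3LYP-D3(BJ)/def2-SVP on the data set's geometries. On this measure the calculation gives a C5-C3 bond order of 0.51 at the transition state and an N2-C5 bond order of 0.78. On how far each has come: C5-C3 stands at 53% of its change in bond order, and N2-C5 stands at 32% of its change in bond order. C5-C3 is further along than N2-C5 at the transition state.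

What about the skeleton that the carboxyl group bridges? The calculation gives an N2-C1 bond order of 1.52 at the transition state and a C1-C3 bond order of 1.20.

Does the saddle point look like one side or the other? By the calculation, the two forming and breaking bonds have made 43% of their change in bond order on average, and this is a central transition state.

Now to the energies, and a word on conventions is due: unless something else is named, an energy here is an electronic energy at B3LYP-D3/TZVP in the gas phase, and a barrier is counted from the reactant as the data set optimised it on its own. The energies are the RGD1 data set's own, at B3LYP-D3/TZVP; the set assigned the saddle point to this reaction with a trained classifier and reports no path followed from it at a DFT level; bond orders and charges are ours, at B3LYP-D3(BJ)/def2-SVP on the data set's geometries.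

How high is the climb? The calculation gives a barrier of 57.2 kcal/mol in electronic energy at B3LYP-D3/TZVP in the gas phase (above the reactant as the data set optimised it on its own).

How do the two sides compare? For that the calculation gives a reaction energy of 3.0 kcal/mol in electronic energy at B3LYP-D3/TZVP in the gas phase (between the molecules of the two sides, each as the data set optimised it on its own).

And for the way back, the calculation gives a reverse barrier of 54.2 kcal/mol in electronic energy at B3LYP-D3/TZVP in the gas phase (above the product as the data set optimised it on its own).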